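`CCC(=O)/[C:5](=[CH:9]/[CH:1]=[CH2:7])[CH:3]=[CH2:4]>>CCC(=O)[C:5]1=[CH:3][CH2:4][CH2:7][CH:1]=[CH:9]1`

`N#Cc1cccc(/[C:5](=[CH:9]/[CH:1]=[CH2:7])[CH:3]=[CH2:4])c1>>N#Cc1cccc([C:5]2=[CH:3][CH2:4][CH2:7][CH:1]=[CH:9]2)c1`

As drawn, from left to right, either reaction is a 6 pi electrocyclic ring closure.

The single change between the two structures is the group on C5. The propanoyl member carries a propanoyl group there, bound through its carbonyl carbon; the 3-cyanophenyl member carries a benzene ring, bound through one ring carbon, with a cyano group in the meta position to that bond. The remaining atoms are the same in both reactants: an open-chain hexatriene, three conjugated double bonds along the six carbons C4, C3, C5, C9, C1 and C7. In both reactions the chain ends join, and C7-C4 forms. C3-C4 drops to a single bond, C5-C3 rises to a double bond, C9-C5 drops to a single bond, C1-C9 rises to a double bond, and C7-C1 drops to a single bond. No bond breaks outright. The varied group stands on an inner atom of the reacting chain, two bonds from C4 and three from C7, and C5 has no part in the new bond. Each product is a cyclohexadiene, a six-membered ring of C5, C3, C4, C7, C1 and C9, with methylene carbons at C4 and C7 and the member's group still on C5.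

A gap is called only where it is larger than 1.0 kcal/mol; the geometries come from the gas phase for both media; for either member a barrier is the height above the reactant at its lowest located minimum; the kind of energy and the level stay the same throughout: electronic energy, at B3LYP-D3(BJ)/def2-SVP. The propanoyl member comes to a barrier of 23.8 kcal/mol in the gas phase, the 3-cyanophenyl member to one of 26.6 kcal/mol: the two lie 2.8 kcal/mol apart, and the propanoyl member has the lower barrier. In a conductor-like polarizable continuum model of acetonitrile one finds a barrier of 23.8 kcal/mol for the propanoyl member and of 26.6 kcal/mol for the 3-cyanophenyl member; the gap is 2.8 kcal/mol, and the lower barrier is the propanoyl member's. The barriers move by 0.0 kcal/mol for the propanoyl member and by 0.0 kcal/mol for the 3-cyanophenyl member between the gas phase and the conductor-like model of acetonitrile; the gap, the 3-cyanophenyl member's barrier less the propanoyl member's, stays at +2.8 kcal/mol: no move, to the tenth. With 108 pairs of 88 reactions of this class counted, a single barrier moves by a median of 0.2 kcal/mol, the gap of a pair by a median of 0.2 kcal/mol, signs left aside; eight of ten gaps keep within 0.5 kcal/mol; 74 of the pairs have a gap that is called in the gas phase: in the conductor-like model of acetonitrile the order is kept in 67 of these, turned round in none and too close to call in 7; this pair is among those counted. With a further pair of the class in view, take the gap in the gas phase as the estimate of the gap in the conductor-like model of acetonitrile, usually to within 0.5 kcal/mol; against a gap's 0.2 kcal/mol, a barrier's own median move is 0.2 kcal/mol: no more; these numbers leave aside how near the continuum model comes to the truth. With 0.0 kcal/mol, the move of this pair's gap lies within the 0.5 kcal/mol that eight of ten keep; the propanoyl member has the lower barrier in the gas phase and in the conductor-like model of acetonitrile alike: the order holds.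

How often such an estimate holds was counted on some computed cases of the class; for further cases it may hold less often.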